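`C[C:2](C/[CH:6]=[CH:4]\N)=[C:1]=O`

Which bonds have to be made here, and which ones change, among C1, C2, C4 and C6? Start from the drawing: `C[C:2](C/[CH:6]=[CH:4]\N)=[C:1]=O>>C[C:2]12C[CH:6]1[CH:4](N)[C:1]2=O`.

In this step two carbon-carbon bonds form and two carbon-carbon double bonds become single bonds; the steps of its class, steps that start from one molecule, taken from a public data set and computed anew, all share this pattern of bonds between the same elements. For the class it counts which bonds change and which of them share an atom, nothing else in the molecule; no member has more than 9 non-hydrogen atoms.

What is the starting molecule? It is one open chain with a ketene at one end and an amino-substituted carbon-carbon double bond at the other. C1 carries the oxygen through a double bond and is doubly bonded to C2 as well. C2 bears a methyl group and a methylene carbon, and that methylene carbon links it to C6. C6 is doubly bonded to C4; C6 has one hydrogen, and C4 has one hydrogen and the amino group. Which atoms become bonded? C2-C6 forms, and C4-C1 forms. And the two double bonds? C2-C1 drops to a single bond, and C4-C6 drops to a single bond. What do you get? You get a bicyclic ketone whose two rings share the new C2-C6 bond: one runs through C2, C1, C4 and C6, and the other is a three-membered ring of C2, C6 and the methylene carbon. C1 is now the ketone carbon between C2 and C4, and C2 has four carbon neighbours.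

The two barriers told here count from the minimum at the reactant end of the path; in this class one molecule passes through the saddle point; all at B3LYP-D3(BJ)/def2-SVP in the gas phase, the geometries and harmonic frequencies too. Vibrations keep half a quantum each even at absolute zero: the zero-point energy; its change on the way to the saddle point goes into the barrier. For this step the calculation gives 34.3 kcal/mol in electronic energy and 34.0 kcal/mol with zero-point energy: its correction is -0.3 kcal/mol. The class is counted over 45 steps: their median correction is -1.7 kcal/mol, and four in five of them fall between -2.5 kcal/mol and -0.2 kcal/mol; the step told here lies inside that range. To estimate a further step of this class, take 1.7 kcal/mol off its electronic barrier and expect to be within 1.5 kcal/mol, as for at least four in five counted steps. Checked on this step itself: 32.6 kcal/mol from the rule, 34.0 kcal/mol from the calculation, a distance of 1.4 kcal/mol, inside the margin.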